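On the left of `C[S@H+:3][Si-:6](c1ccncc1)c1ccncc1>>C[S:3][SiH:6](c1ccncc1)c1ccncc1`, S3 carries a methyl group and the hydrogen H3, and it is bound to Si6. S3 bears a formal plus charge and Si6 a formal minus charge. Si6 also carries two pyridine rings. Each ring has six atoms, one of them nitrogen, and is attached through the carbon opposite that nitrogen. On the right both charges are gone: S3 keeps its methyl group and its link to Si6, and the former H3 is now bound to Si6, which keeps both rings. So one hydrogen moves between two neighbouring atoms: Si6-H3 forms and S3-H3 breaks. The methyl group and the rings are drawn unchanged on both sides.

As drawn, from left to right, this step is a shift of a hydrogen from sulfur to silicon in the Lewis adduct of a silylene with a single thiol molecule, the second half of the insertion into the S-H bond, computed in the gas phase.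

Three things are open for anyone who has to judge this step from a number. How high is the climb for H3? From what starting point is that climb counted? And how far does the figure move when the same structures are treated by another method?

Unless something else is named, an energy here is an electronic energy at ωB97M-V/def2-TZVP on geometries from B3LYP-D3(BJ)/def2-SVP in the gas phase and a barrier is counted from the reactant at its lowest located minimum. For the hydrogen shift, the calculation arrives at a 17.0 kcal/mol barrier at ωB97M-V/def2-TZVP//B3LYP-D3(BJ)/def2-SVP in the gas phase, in electronic energy, above the reactant at its lowest located minimum.

A barrier is only useful with its zero beside it. The path has a minimum of its own at the reactant end, and that minimum is a second place to start the count. Counted from there, the saddle point has a 17.0 kcal/mol barrier at ωB97M-V/def2-TZVP//B3LYP-D3(BJ)/def2-SVP in the gas phase, in electronic energy, above the minimum at the reactant end of the path.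

Now the method. Keeping the structures of the saddle point and of the minima on both sides as B3LYP-D3(BJ)/def2-SVP gave them, the barrier in electronic energy above the reactant at its lowest located minimum in the gas phase is 14.2 kcal/mol at B3LYP-D3(BJ)/def2-SVP, 14.6 kcal/mol at B3LYP-D3(BJ)/def2-TZVP, 14.7 kcal/mol at ωB97X-D/def2-TZVP and 17.0 kcal/mol at ωB97M-V/def2-TZVP.

I like to see each new figure beside the one from the method that built the geometries. From B3LYP-D3(BJ)/def2-SVP to B3LYP-D3(BJ)/def2-TZVP//B3LYP-D3(BJ)/def2-SVP the barrier, counted from the reactant at its lowest located minimum, moves by 0.4 kcal/mol: the two values count as about the same; both barriers are in electronic energy in the gas phase. The second comparison is set up in the same way. From B3LYP-D3(BJ)/def2-SVP to ωB97X-D/def2-TZVP//B3LYP-D3(BJ)/def2-SVP the barrier, counted from the reactant at its lowest located minimum, moves by 0.5 kcal/mol: the two values count as about the same; both barriers are in electronic energy in the gas phase.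

Where does the step lead? The step has a reaction energy of -45.7 kcal/mol at B3LYP-D3(BJ)/def2-SVP in the gas phase, in electronic energy, between the minima at the two ends of the path. It has a reaction energy of -48.0 kcal/mol at ωB97M-V/def2-TZVP//B3LYP-D3(BJ)/def2-SVP in the gas phase, in electronic energy, between the minima at the two ends of the path.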